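In `c1csc([C:3]#[N+:9][O-:1])c1.CCC[CH:6]=[CH2:5]>>CCC[C@H:6]1[O:1][N:9]=[C:3](c2cccs2)[CH2:5]1`, two bonds have to be made: C3-C5 and O1-C6. No drawn bond breaks outright. C5-C6 drops to a single bond, and C3-N9, a triple bond on the left, stands as a double bond on the right. C3 carries the thiophene ring on both sides, C5 is the methylene end of the alkene, and C6 carries the propyl chain. The ring of the product holds O1, N9, C3, C5 and C6, five atoms in all.

The step drawn here, read from left to right, is a 1,3-dipolar cycloaddition of a nitrile oxide to an alkene.

On which structures does everything here rest? The saddle point and the minima on both sides were optimised at B3LYP-D3(BJ)/def2-SVP. Each other level in this text is a single point on those geometries. At that saddle point the reacting atoms O1, N9, C3, C5 and C6 form a ring of five atoms. Here the level is B3LYP-D3(BJ)/def2-SVP in the gas phase, energies are told in electronic energy and a barrier is measured from the separated molecules, save where something else is named.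

How far does the barrier of this saddle point differ from one level to the next, and what does it come to at each?

Start with the levels that share the basis set of the geometry's own level. Going from B3LYP-D3(BJ)/def2-SVP to PBE0-D3(BJ)/def2-SVP//B3LYP-D3(BJ)/def2-SVP, in electronic energy in the gas phase, moves the barrier, counted from the separated molecules, by 0.4 kcal/mol: the two values count as about the same. With one further functional on that basis set, going from B3LYP-D3(BJ)/def2-SVP to ωB97X-D/def2-SVP//B3LYP-D3(BJ)/def2-SVP, in electronic energy in the gas phase, raises the barrier, counted from the separated molecules, by 3.9 kcal/mol.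

Now the other basis sets. One functional appears with two of them. Going from B3LYP-D3(BJ)/def2-SVP to M06-2X/6-311+G(d,p)//B3LYP-D3(BJ)/def2-SVP, in electronic energy in the gas phase, raises the barrier, counted from the separated molecules, by 5.0 kcal/mol. Going from B3LYP-D3(BJ)/def2-SVP to M06-2X/def2-TZVP//B3LYP-D3(BJ)/def2-SVP, in electronic energy in the gas phase, raises the barrier, counted from the separated molecules, by 6.8 kcal/mol. The remaining level puts another functional on the second of those basis sets, and here going from B3LYP-D3(BJ)/def2-SVP to ωB97M-V/def2-TZVP//B3LYP-D3(BJ)/def2-SVP, in electronic energy in the gas phase, raises the barrier, counted from the separated molecules, by 4.0 kcal/mol.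

What, then, does each barrier come to? The series opens with a barrier that comes to 8.4 kcal/mol in electronic energy above the separated molecules at B3LYP-D3(BJ)/def2-SVP in the gas phase. Next stands a barrier that comes to 8.8 kcal/mol in electronic energy above the separated molecules at PBE0-D3(BJ)/def2-SVP//B3LYP-D3(BJ)/def2-SVP in the gas phase. Then comes a barrier that comes to 12.3 kcal/mol in electronic energy above the separated molecules at ωB97X-D/def2-SVP//B3LYP-D3(BJ)/def2-SVP in the gas phase. The other basis sets begin with a barrier that comes to 13.4 kcal/mol in electronic energy above the separated molecules at M06-2X/6-311+G(d,p)//B3LYP-D3(BJ)/def2-SVP in the gas phase. Beside it stands a barrier that comes to 15.2 kcal/mol in electronic energy above the separated molecules at M06-2X/def2-TZVP//B3LYP-D3(BJ)/def2-SVP in the gas phase. The series closes with a barrier that comes to 12.4 kcal/mol in electronic energy above the separated molecules at ωB97M-V/def2-TZVP//B3LYP-D3(BJ)/def2-SVP in the gas phase.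

The last question: how far apart do the two sides of the step lie? The step shows a -45.8 kcal/mol reaction energy in electronic energy between the separate, relaxed molecules of the two sides at B3LYP-D3(BJ)/def2-SVP in the gas phase. The same step has a -52.6 kcal/mol reaction energy in electronic energy between the separate, relaxed molecules of the two sides at PBE0-D3(BJ)/def2-SVP//B3LYP-D3(BJ)/def2-SVP in the gas phase. A -52.5 kcal/mol reaction energy in electronic energy between the separate, relaxed molecules of the two sides at ωB97X-D/def2-SVP//B3LYP-D3(BJ)/def2-SVP in the gas phase comes next. Then there is a -51.5 kcal/mol reaction energy in electronic energy between the separate, relaxed molecules of the two sides at M06-2X/6-311+G(d,p)//B3LYP-D3(BJ)/def2-SVP in the gas phase. There is also a -49.2 kcal/mol reaction energy in electronic energy between the separate, relaxed molecules of the two sides at M06-2X/def2-TZVP//B3LYP-D3(BJ)/def2-SVP in the gas phase. The series ends on a -53.0 kcal/mol reaction energy in electronic energy between the separate, relaxed molecules of the two sides at ωB97M-V/def2-TZVP//B3LYP-D3(BJ)/def2-SVP in the gas phase.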